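On seeing `CN(C)C(=O)[c:11]1cc[c:1]([O:5][CH2:9][CH:6]=[CH2:4])[cH:3][cH:2]1>>CN(C)C(=O)[C:11]1=[CH:2][C@@H:3]([CH2:4][CH:6]=[CH2:9])[C:1](=[O:5])C=C1`, one would think first of the six-membered ring, expected to give up its benzene character on the way to a cyclohexadienone with the carbonyl at C1. As drawn, from left to right, this step is a Claisen-type [3,3]-sigmatropic rearrangement of an allyl vinyl or allyl aryl ether, sulfide or amine.

The drawing fixes the atoms. C1 of the ring bears O5, and O5 bears the allyl chain C9, C6, C4, with C4 at its far end. C3 is a ring carbon next to C1, and C11, opposite C1, carries the dimethylamide group. C3-C4 forms and O5-C9 breaks. In the same step C1-O5 rises to a double bond, as do C9-C6 and C2-C11, while C6-C4, C3-C1 and C3-C2 each drop to a single bond. Six of the eight labelled atoms form the ring of the transition state, and at the saddle point they lie roughly as in the boat form of cyclohexane.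

With the benzene ring lost, the step should be demanding, and the transition state should already carry a good deal of that cost. The forecaster reasoned that the dimethylamide group would pull density from the oxygen and from C3. That pull should weaken C3 as a nucleophile and raise the barrier a little. The forecaster argued that the boat arrangement would add further cost through eclipsing and poorer overlap at the allyl ends. The forecaster inferred a figure for the free energy barrier from these three costs.

For the geometry, the forecaster pictured a somewhat dissociative saddle point. It reasoned that O5-C9 would be stretched well beyond a single bond, and that C3-C4 would still be a long contact. The boat form should leave that contact longer still. In bond orders the saddle point was thought to lie roughly midway between reactant and product. The forecaster concluded that the transition state would be central.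

Turning to the computed path, the path runs in one stage, and the saddle point has a single imaginary frequency of 328i cm-1. The product end of the path holds C3-C4 measuring 1.57 Å at the product end of the path, and the saddle point holds C3-C4 measuring 2.28 Å at the transition state. The forecast of 2.30 Å for C3-C4 is 0.02 Å longer than the calculated value and counts as a hit. The carbon-oxygen bond starts from O5-C9 measuring 1.42 Å at the reactant end of the path and reaches O5-C9 measuring 2.23 Å at the transition state. The forecast of 2.05 Å for O5-C9 is 0.18 Å shorter than the calculated value. For the motion over the saddle point, of the stretching of the two forming and breaking bonds in the imaginary mode, C3-C4 makes up 57%.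

Bond orders are Wiberg bond orders in the IAO basis and charges are IAO charges, at B3LYP-D3(BJ)/def2-SVP. At the saddle point the two bonds in question stand as C3-C4 with a bond order of 0.33 at the transition state and O5-C9 with a bond order of 0.23. Around them stand C1-O5 with a bond order of 1.48, C9-C6 with a bond order of 1.55 and C2-C11 with a bond order of 1.51. Next come C3-C1 with a bond order of 1.16, C6-C4 with a bond order of 1.42 and C3-C2 with a bond order of 1.30. Set against the two ends of the path, C3-C4 has covered 36% of the way to its product bond order, and O5-C9 has covered 75% of the way to its product bond order. The two forming and breaking bonds have made 55% of their change in bond order on average, and the pair shows a synchronicity of 0.64 at the transition state. On the position of the saddle point, the blind forecast that the transition state would be central holds: the saddle point is central. Along the path C3-C4 lags behind O5-C9.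

The energies remain. The setting, unless another is named: free energy (harmonic, 1 M), B3LYP-D3(BJ)/def2-TZVP//B3LYP-D3(BJ)/def2-SVP, the gas phase, with a barrier measured from the reactant at its lowest located minimum. The overall step comes with a reaction energy of 8.5 kcal/mol at B3LYP-D3(BJ)/def2-TZVP//B3LYP-D3(BJ)/def2-SVP in the gas phase, in free energy (harmonic, 1 M), between the reactant and the product, each at its lowest located minimum. Going from the gas phase to a conductor-like polarizable continuum model of acetonitrile at B3LYP-D3(BJ)/def2-SVP, in electronic energy, lowers the barrier, counted from the reactant at its lowest located minimum, by 1.7 kcal/mol. Going from the gas phase to a conductor-like polarizable continuum model of toluene at B3LYP-D3(BJ)/def2-SVP, in electronic energy, moves the barrier, counted from the reactant at its lowest located minimum, by 1.0 kcal/mol: the two values count as about the same. For the climb itself, keeping the structures of the saddle point and of the minima on both sides as B3LYP-D3(BJ)/def2-SVP gave them, the barrier in free energy (harmonic, 1 M) above the reactant at its lowest located minimum in the gas phase is 36.6 kcal/mol at B3LYP-D3(BJ)/def2-SVP, 35.1 kcal/mol at B3LYP-D3(BJ)/6-31G(d), 38.6 kcal/mol at PBE0-D3(BJ)/def2-TZVP, 45.2 kcal/mol at ωB97X-D/def2-SVP and 34.2 kcal/mol at B3LYP-D3(BJ)/def2-TZVP. The blind forecast of 36.0 kcal/mol for the barrier in free energy (harmonic, 1 M) above the reactant at its lowest located minimum at B3LYP-D3(BJ)/def2-TZVP//B3LYP-D3(BJ)/def2-SVP in the gas phase lies 1.8 kcal/mol over the calculated value and counts as a hit.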